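How high is the barrier of this step, and how far does that number differ from one level of theory to another?

Start with the groups on the reacting atoms, as drawn: `C[C:9]1=[C:5](C)[C@H:1](Cl)[C:2]1=O>>C[C:9](/[C:5](C)=[CH:1]\Cl)=[C:2]=O`. On the left, C1 carries a chlorine and a hydrogen and is a stereocentre; its neighbour C2 is the carbonyl carbon. C5 and C9 each carry a methyl group, and the double bond of the ring joins them. The ring as drawn has four atoms: C1, C2, C9 and C5. On the right there is no ring. C2-C1 is the one bond that breaks, and no new bond forms between atoms that were apart. C2-C9 rises to a double bond, C5-C1 rises to a double bond, and C9-C5 drops to a single bond. The chlorine stays on C1, the oxygen on C2, and each methyl group on its carbon. The step drawn here, read from left to right, is an electrocyclic ring opening of a cyclobutenone to a vinylketene.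

The saddle point and the minima on both sides were optimised at B3LYP-D3(BJ)/def2-SVP in gas phase, and every other level here is a single point on those geometries. So two things are open. What does the climb to the saddle point come to at each level, and what does the reaction energy come to? How far does each other level stand from the geometry's own level?

Take the climb now. For everything that comes next, energies are given in electronic energy at B3LYP-D3(BJ)/def2-SVP in the gas phase, unless something else is named, and a barrier is counted from the reactant at its lowest located minimum. The calculation arrives at a 35.5 kcal/mol barrier in electronic energy above the reactant at its lowest located minimum at B3LYP-D3(BJ)/def2-SVP in the gas phase. The first single point brings a 36.7 kcal/mol barrier in electronic energy above the reactant at its lowest located minimum at B3LYP/6-31G(d)//B3LYP-D3(BJ)/def2-SVP in the gas phase. Another functional name comes next, with a 38.7 kcal/mol barrier in electronic energy above the reactant at its lowest located minimum at PBE0-D3(BJ)/def2-SVP//B3LYP-D3(BJ)/def2-SVP in the gas phase. Then stands a 40.7 kcal/mol barrier in electronic energy above the reactant at its lowest located minimum at ωB97X-D/def2-SVP//B3LYP-D3(BJ)/def2-SVP in the gas phase. The list closes with a 38.2 kcal/mol barrier in electronic energy above the reactant at its lowest located minimum at ωB97M-V/def2-TZVP//B3LYP-D3(BJ)/def2-SVP in the gas phase.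

Now the two ends of the step, `CC1=C(C)[C@H](Cl)C1=O` and `CC(=C=O)/C(C)=C\Cl`. Here the calculation places a reaction energy of 4.1 kcal/mol in electronic energy between the separate, relaxed molecules of the two sides at B3LYP-D3(BJ)/def2-SVP in the gas phase. The first single point brings a reaction energy of 7.8 kcal/mol in electronic energy between the separate, relaxed molecules of the two sides at B3LYP/6-31G(d)//B3LYP-D3(BJ)/def2-SVP in the gas phase. Next comes a reaction energy of 8.9 kcal/mol in electronic energy between the separate, relaxed molecules of the two sides at PBE0-D3(BJ)/def2-SVP//B3LYP-D3(BJ)/def2-SVP in the gas phase. Then stands a reaction energy of 8.9 kcal/mol in electronic energy between the separate, relaxed molecules of the two sides at ωB97X-D/def2-SVP//B3LYP-D3(BJ)/def2-SVP in the gas phase. The list closes with a reaction energy of 6.8 kcal/mol in electronic energy between the separate, relaxed molecules of the two sides at ωB97M-V/def2-TZVP//B3LYP-D3(BJ)/def2-SVP in the gas phase.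

What remains is the distance of each level from the geometry's own, in the same sequence. To begin with, in electronic energy in the gas phase, the change from B3LYP-D3(BJ)/def2-SVP to B3LYP/6-31G(d)//B3LYP-D3(BJ)/def2-SVP raises the barrier, counted from the reactant at its lowest located minimum, by 1.1 kcal/mol. Next, in electronic energy in the gas phase, the change from B3LYP-D3(BJ)/def2-SVP to PBE0-D3(BJ)/def2-SVP//B3LYP-D3(BJ)/def2-SVP raises the barrier, counted from the reactant at its lowest located minimum, by 3.1 kcal/mol. Then, in electronic energy in the gas phase, the change from B3LYP-D3(BJ)/def2-SVP to ωB97X-D/def2-SVP//B3LYP-D3(BJ)/def2-SVP raises the barrier, counted from the reactant at its lowest located minimum, by 5.2 kcal/mol. Finally, in electronic energy in the gas phase, the change from B3LYP-D3(BJ)/def2-SVP to ωB97M-V/def2-TZVP//B3LYP-D3(BJ)/def2-SVP raises the barrier, counted from the reactant at its lowest located minimum, by 2.6 kcal/mol.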